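Notes on one step, structures first: `n1c[n:5]c2nc(-c3cccc(O)c3)c(-c3cc(O)ccc3)nc2c1N.c1cc(ccc1F)[CH2:6][Br:2]>>c1ccc(cc1-c1nc2c(nc1-c1cc(ccc1)O)[n+:5]([CH2:6]c1ccc(F)cc1)cnc2N)O.[Br-:2]`. N5 is a ring nitrogen in a system of two fused six-membered rings. It carries no group of its own, and its ring neighbours are a carbon bearing one hydrogen and a fusion carbon. The amino group stands on a carbon of the same ring as N5. Two hydroxyphenyl groups stand on adjacent carbons of the other ring. C6 is a methylene carbon bearing Br2 and a para-fluorophenyl ring. N5-C6 forms and C6-Br2 breaks. In the product N5 carries a formal positive charge, and the bromine appears as bromide.

As drawn, the step is a substitution of halide by the ring nitrogen of a pyridine-type ring.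

What should follow from these structures? The forecaster reasoned that two neutral partners giving a cation and an anion would pay for the charge separation mainly through attraction within the pair. The forecaster reasoned that N5 would be a weak nucleophile in an electron-poor, nitrogen-rich bicycle. The forecaster thought the neighbouring ring nitrogen and the aryl-bearing ring should raise the barrier relative to a simple pyridine. The benzylic carbon was expected to offset part of this by stabilizing the loosened carbon centre. The forecaster judged that these effects would decide the free energy barrier. The forecaster expected the carbon-bromine bond to be greatly stretched, because the charge separation would need substantial bromide character. It expected N5-C6 to stay clearly longer than a finished bond.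

Now the geometry. The calculation gives two reference lengths, a C6-Br2 distance of 1.97 Å at the start of the path and an N5-C6 distance of 1.49 Å at the product end. The saddle point shows 1.94 Å for N5-C6 and 2.64 Å for C6-Br2 at the transition state. The forecast of 2.05 Å for N5-C6 proved 0.11 Å too long. As for the bond to bromine, the guess of 2.50 Å for C6-Br2 was 0.14 Å too short.

Here charges and Wiberg bond orders were taken from GFN2-xTB. The saddle point has N5-C6 with a bond order of 0.41 at the saddle and C6-Br2 with a bond order of 0.36. Which partner gives electrons? The substrate has given up charge at the saddle point, and the fluorobenzyl bromide has taken up charge at the saddle point.

How high does the barrier lie? The neural network potential OrbMol v2 provided both energies and geometries. Barriers count from the two partners' complex, in gas-phase free energy (298 K and 1 atm, low modes after Grimme), unless said otherwise. The calculation puts this step at a 29.7 kcal/mol barrier. The blind forecast of 27.0 kcal/mol for the barrier proved 2.7 kcal/mol too low. A single starting conformer stands behind the barrier. The potential was built to copy ωB97M-V/def2-TZVPD.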